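Question: for the step `C[C:5](=[CH2:6])[CH-:2][N+:9](c1cccc(Cl)c1)=[CH2:7]>>C[C:5]1=[CH:2][N:9](c2cccc(Cl)c2)[CH2:7][CH2:6]1`, how high is the barrier, what is the reaction energy, and how far do both numbers differ from one level of theory to the next?

Answer: the bond to be made is C7-C6, which joins the methylene end on N9 to the methylene end on C5. No atom leaves the molecule. C5-C6 drops to a single bond, N9-C7 drops to a single bond, and C2-C5 rises to a double bond. The new bond closes a five-membered ring of C5, C2, N9, C7 and C6 in the product. The reactant is drawn with a positive charge on N9 and a negative charge on C2, and the product is drawn with neither. The methyl group stays on C5 and the chlorophenyl group stays on N9.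

As drawn, from left to right, this step is a 1,5-electrocyclisation of a C-vinyl azomethine ylide.

The saddle point and the minima on both sides were optimised at B3LYP-D3(BJ)/def2-SVP in the gas phase, and every other level is a single point on those structures. How high is the barrier at the level of the geometry? What does each further level give for this saddle point and these minima, and what is the shift in the barrier?

Unless something else is named, an energy here is an electronic energy at B3LYP-D3(BJ)/def2-SVP in the gas phase, and a barrier is counted from the reactant at its lowest located minimum. The ring closure meets a barrier of 7.9 kcal/mol in electronic energy above the reactant at its lowest located minimum at B3LYP-D3(BJ)/def2-SVP in the gas phase. From reactant to product, the step comes out with a -46.9 kcal/mol reaction energy in electronic energy between the reactant and the product, each at its lowest located minimum at B3LYP-D3(BJ)/def2-SVP in the gas phase.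

The next level keeps the functional of the geometry's level and changes the basis set. The closure of the ring now meets a barrier of 6.9 kcal/mol in electronic energy above the reactant at its lowest located minimum at B3LYP-D3(BJ)/6-31G(d)//B3LYP-D3(BJ)/def2-SVP in the gas phase. The step comes with a -48.1 kcal/mol reaction energy in electronic energy between the reactant and the product, each at its lowest located minimum at B3LYP-D3(BJ)/6-31G(d)//B3LYP-D3(BJ)/def2-SVP in the gas phase. In electronic energy in the gas phase, the change from B3LYP-D3(BJ)/def2-SVP to B3LYP-D3(BJ)/6-31G(d)//B3LYP-D3(BJ)/def2-SVP moves the barrier, counted from the reactant at its lowest located minimum, by 1.0 kcal/mol, which counts as about the same.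

Two further levels change the functional and share one basis set. Single points on the structures yield a barrier of 9.0 kcal/mol in electronic energy above the reactant at its lowest located minimum at M06-2X/def2-TZVP//B3LYP-D3(BJ)/def2-SVP in the gas phase. For the whole step there is a -48.7 kcal/mol reaction energy in electronic energy between the reactant and the product, each at its lowest located minimum at M06-2X/def2-TZVP//B3LYP-D3(BJ)/def2-SVP in the gas phase. In electronic energy in the gas phase, the change from B3LYP-D3(BJ)/def2-SVP to M06-2X/def2-TZVP//B3LYP-D3(BJ)/def2-SVP raises the barrier, counted from the reactant at its lowest located minimum, by 1.1 kcal/mol.

The last level in the series yields a barrier of 8.1 kcal/mol in electronic energy above the reactant at its lowest located minimum at ωB97M-V/def2-TZVP//B3LYP-D3(BJ)/def2-SVP in the gas phase. Its figure for the whole step is a -50.8 kcal/mol reaction energy in electronic energy between the reactant and the product, each at its lowest located minimum at ωB97M-V/def2-TZVP//B3LYP-D3(BJ)/def2-SVP in the gas phase. In electronic energy in the gas phase, the change from B3LYP-D3(BJ)/def2-SVP to ωB97M-V/def2-TZVP//B3LYP-D3(BJ)/def2-SVP moves the barrier, counted from the reactant at its lowest located minimum, by 0.2 kcal/mol, which counts as about the same.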